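`C[N:7](C)[CH:3]([NH:2]/C=C\N)[CH3:1]`

The question: for the step drawn below, how high is the barrier at each of three levels of theory, and how far apart do the numbers lie?

The carbon C3 carries four groups as drawn: the methyl group C1, the hydrogen H3, the dimethylamino nitrogen N7, and the nitrogen N2, which bears its own hydrogen and a two-carbon chain ending in an amino group. The step is `C[N:7](C)[CH:3]([NH:2]/C=C\N)[CH3:1]>>C[N+:7](C)=[C-:3][NH:2]/C=C\N.[CH4:1]`. Read from the two sides, the new bond C1-H3 forms, C3-H3 breaks, C3-C1 breaks, and C3-N7 rises to a double bond. Methane leaves, and C3 remains with two neighbours, N2 and N7. It has a formal negative charge, and N7 a formal positive one. At the saddle point, three of the five named atoms form a ring, and a bond that changes lies outside it.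

The saddle point and the minima on both sides were optimised at B3LYP-D3(BJ)/def2-SVP, in the gas phase; each other level here is a single point on those geometries. How high is the barrier at each level? What reaction energy goes with it at each level? How large is each shift against the geometry's own level?

Here barriers are counted from the minimum at the reactant end of the path; unless something else is named they are given in electronic energy, in the gas phase, at B3LYP-D3(BJ)/def2-SVP. For the geometry's own level, the calculation arrives at a barrier of 68.6 kcal/mol in electronic energy above the minimum at the reactant end of the path at B3LYP-D3(BJ)/def2-SVP in the gas phase. The first single point carries a barrier of 67.8 kcal/mol in electronic energy above the minimum at the reactant end of the path at B3LYP/def2-SVP//B3LYP-D3(BJ)/def2-SVP in the gas phase. The remaining single point carries a barrier of 74.0 kcal/mol in electronic energy above the minimum at the reactant end of the path at M06-2X/def2-TZVP//B3LYP-D3(BJ)/def2-SVP in the gas phase.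

Now the two ends of the path. The geometry's own level assigns the step a 23.2 kcal/mol reaction energy in electronic energy between the minima at the two ends of the path at B3LYP-D3(BJ)/def2-SVP in the gas phase. The first single point assigns it a 20.1 kcal/mol reaction energy in electronic energy between the minima at the two ends of the path at B3LYP/def2-SVP//B3LYP-D3(BJ)/def2-SVP in the gas phase. The remaining single point assigns it a 24.5 kcal/mol reaction energy in electronic energy between the minima at the two ends of the path at M06-2X/def2-TZVP//B3LYP-D3(BJ)/def2-SVP in the gas phase.

Now the shifts, in the same order. For the dispersion term, at B3LYP-D3(BJ)/def2-SVP, in electronic energy, the D3(BJ) dispersion term moves the barrier, counted from the minimum at the reactant end of the path, by 0.9 kcal/mol, which counts as about the same. For the remaining single point, in electronic energy in the gas phase, the change from B3LYP-D3(BJ)/def2-SVP to M06-2X/def2-TZVP//B3LYP-D3(BJ)/def2-SVP raises the barrier, counted from the minimum at the reactant end of the path, by 5.3 kcal/mol.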